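The ring of the reactant `N#Cc1ccc([C:3]2=[CH:8][CH2:4][S:1](=O)(=O)[CH2:2]2)cc1` has five atoms: S1, C2, C3, C8 and C4. S1 carries two oxygens, and the methylene groups C2 and C4 flank it. C3 bears a para-cyanophenyl ring and is doubly bonded to C8, which is joined to C4. C2 is bonded directly to that substituted carbon; C4 reaches it only through C8. In the step `N#Cc1ccc([C:3]2=[CH:8][CH2:4][S:1](=O)(=O)[CH2:2]2)cc1>>N#Cc1ccc([C:3]([CH:8]=[CH2:4])=[CH2:2])cc1.O=[S:1]=O`, C4-S1 and C2-S1 break, S1 leaves with its two oxygens as `O=S=O`, and the diene `[CH2:4]=[CH:8][C:3](=[CH2:2])c1ccc(C#N)cc1` remains. C4-C8 and C3-C2 rise to double bonds, and C8-C3 drops to a single bond.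

How high does the saddle point of this step lie? And once a figure stands, what kind of energy is it, and from which structure of the reactant is it counted?

A convention comes first: what follows is electronic energy at ωB97M-V/def2-TZVP on geometries from B3LYP-D3(BJ)/def2-SVP in the gas phase wherever nothing else is named, with each barrier counted from the reactant at its lowest located minimum. The extrusion of the sulfur dioxide unit from the ring has a barrier of 33.6 kcal/mol in electronic energy above the reactant at its lowest located minimum at ωB97M-V/def2-TZVP//B3LYP-D3(BJ)/def2-SVP in the gas phase.

The next kind of energy gives the step a barrier of 31.6 kcal/mol in electronic energy with zero-point energy above the reactant at its lowest located minimum at ωB97M-V/def2-TZVP//B3LYP-D3(BJ)/def2-SVP in the gas phase. For the correction taken by itself, going from electronic energy to electronic energy with zero-point energy at B3LYP-D3(BJ)/def2-SVP in the gas phase lowers the barrier, counted from the reactant at its lowest located minimum, by 1.9 kcal/mol. Enthalpy follows, and here the step has a barrier of 31.9 kcal/mol in enthalpy above the reactant at its lowest located minimum at ωB97M-V/def2-TZVP//B3LYP-D3(BJ)/def2-SVP in the gas phase. Again for the correction by itself, going from electronic energy to enthalpy at B3LYP-D3(BJ)/def2-SVP in the gas phase lowers the barrier, counted from the reactant at its lowest located minimum, by 1.6 kcal/mol.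

The free energy of activation is the difference in Gibbs free energy between the saddle point and the reactant, the quantity that enters the rate constant of the step. The harmonic form of it gives the step a barrier of 31.3 kcal/mol in free energy (harmonic, 1 atm) above the reactant at its lowest located minimum at ωB97M-V/def2-TZVP//B3LYP-D3(BJ)/def2-SVP in the gas phase. The treatment of the low modes comes next, and the step then has a barrier of 31.2 kcal/mol in free energy (low modes after Grimme, 1 atm) above the reactant at its lowest located minimum at ωB97M-V/def2-TZVP//B3LYP-D3(BJ)/def2-SVP in the gas phase. Last comes the standard state, where the step has a barrier of 31.3 kcal/mol in free energy (harmonic, 1 M) above the reactant at its lowest located minimum at ωB97M-V/def2-TZVP//B3LYP-D3(BJ)/def2-SVP in the gas phase, and with the low modes treated after Grimme, a barrier of 31.2 kcal/mol in free energy (low modes after Grimme, 1 M) above the reactant at its lowest located minimum at ωB97M-V/def2-TZVP//B3LYP-D3(BJ)/def2-SVP in the gas phase.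

So far every barrier has been counted from one structure of the reactant. This step starts from one molecule, so the count involves neither a pair of separated molecules nor a complex. The path itself offers a further starting point, the structure at its reactant end. That start gives the step a barrier of 33.5 kcal/mol in electronic energy above the minimum at the reactant end of the path at ωB97M-V/def2-TZVP//B3LYP-D3(BJ)/def2-SVP in the gas phase.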